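The groups on and next to the reacting atoms can be read straight off the drawing: `CO[C:7](=O)[C@:6]1(C)[CH:9]=[CH:1][C:4](c2cccnc2)=[CH:5]1>>CO[C:7](=O)[C@@H:5]1[C:6](C)=[CH:9][CH:1]=[C:4]1c1cccnc1`. As drawn, from left to right, this step is a [1,5]-sigmatropic shift of an acyl group around a cyclopentadiene ring. The reactant is a five-membered carbon ring with two double bonds and one saturated ring carbon, C6. That carbon carries a methyl group and a methyl ester, the ester bonded through its carbonyl carbon C7, and its ring neighbours are C5 and C9. With four different groups on it, C6 is a quaternary stereocentre. C5 is a ring carbon with one hydrogen, double-bonded to C4. C4 carries a pyridine ring, attached through a ring carbon that is separated from the nitrogen by one further carbon. The other double bond joins C9 and C1, each with one hydrogen, and a single bond links C1 to C4. The ester carbon C7 is the atom that changes partners: C7-C6 breaks and C7-C5 forms, and the methyl ester stays whole, its carbonyl and methoxy oxygens untouched. Around the ring, C5-C4 drops to a single bond and C1-C9 drops to a single bond, and C6-C9 rises to a double bond and C4-C1 rises to a double bond. The product is a cyclopentadiene again, now with C5 as its saturated ring carbon and stereocentre, bearing its original hydrogen and the methyl ester. C6 keeps its methyl group as a double-bond carbon, and C4 holds the pyridine ring on its new double bond to C1. Counted from the reactant at its lowest located minimum; in this class one molecule passes through the saddle point; all at B3LYP-D3(BJ)/def2-SVP in the gas phase, the geometries and harmonic frequencies too. Added here is the change in zero-point energy, the energy that a molecule's vibrations keep even at absolute zero. This reaction's barrier: 26.6 kcal/mol in electronic energy, 25.2 kcal/mol with zero-point energy; the correction is -1.4 kcal/mol. Over 145 counted reactions of the class: a median of -1.0 kcal/mol, -1.5 kcal/mol to -0.8 kcal/mol for four in five. A margin of 0.5 kcal/mol around the electronic barrier less 1.0 kcal/mol took in at least four in five of these reactions: keep it for a further reaction. Here: 25.6 kcal/mol with the median correction, 25.2 kcal/mol by the calculation: 0.4 kcal/mol apart, inside the margin.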